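Which bonds change in `CCCC[C@:8]1([Cl:5])[N:3]=[N:1]1>>CCCC[C:8][Cl:5].[N:3]#[N:1]`, and how high is the barrier of this step? C8-N3 and C8-N1 have to be broken; no pair of atoms that is unbonded in the reactant is bonded in the products, and what has to be made is the third bond between N3 and N1. The step drawn here, read from left to right, is a loss of dinitrogen from a diazirine to a carbene.

The reactant is a neutral molecule built around a three-membered ring of C8, N1 and N3. In that ring N1 and N3 are joined by a double bond, and each nitrogen has a single bond to C8 and no other substituent. C8 is the one ring carbon and has four single bonds: to N1, to N3, to Cl5 and to the end carbon of an unbranched chain of four carbons. It bears no hydrogen. C8-Cl5 is drawn as a single bond on both sides of the reaction. The atoms of the chain carry no labels, and each of its bonds is drawn alike on the two sides. No atom on either side is drawn with a formal charge. C8-N3 and C8-N1 break in the same step; the ring is lost, and one molecule gives two. N3 and N1 leave as dinitrogen, bonded to no other atom, and C8 now bears two groups, Cl5 and the chain.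

Electronic energies in the gas phase, barriers from the reactant at its lowest located minimum; both levels on geometries from B3LYP-D3(BJ)/def2-SVP. The barrier of this step: 34.7 kcal/mol at B3LYP-D3(BJ)/def2-SVP; 35.3 kcal/mol at ωB97M-V/def2-TZVP; the move, +0.6 kcal/mol. That move has a median of +1.5 kcal/mol in its class (53 steps computed alike) and runs from -0.2 kcal/mol to +2.6 kcal/mol in eight of ten: this step lies inside that span. For a next step of this class computed alike: add the class's median to the barrier at B3LYP-D3(BJ)/def2-SVP and allow for 1.7 kcal/mol: in eight of ten or more of these steps the sum lay that near the barrier at ωB97M-V/def2-TZVP. For this step too the sum came within the allowance: 36.2 kcal/mol, 0.9 kcal/mol from its barrier at ωB97M-V/def2-TZVP; without the median added the miss is 0.6 kcal/mol; this step is itself among the 53 steps counted.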